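What could the forecaster see before any calculation was made? It had the drawn structures, the bonds that change, the level, the medium and the question asked, and it had none of the calculated numbers. Atoms and connections can be read off a drawing; a distance, an energy or a bond order cannot.

The step as drawn is `C[Si](C)(C)[N:8]=[N+:4]=[N-:3].Fc1ccccc1[C:7]#[CH:1]>>C[Si](C)(C)[n:8]1[n:4][n:3][cH:1][c:7]1-c1ccccc1F`.

The step drawn here, read from left to right, is a 1,3-dipolar cycloaddition of an azide to an alkyne.

Partner A is `C[Si](C)(C)[N:8]=[N+:4]=[N-:3]`, which bears N3, N4 and N8, and partner B is `[CH:1]#[C:7]c1ccccc1F`, which bears C1 and C7.

What does the drawing settle? Two bonds must form, N8-C7 and N3-C1. N8 carries the trimethylsilyl group, N4 stands between N8 and N3, C7 carries the fluorophenyl ring, and C1 is the terminal alkyne carbon with its hydrogen. The product holds a five-membered ring of N8, N4, N3, C1 and C7.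

From these structures the forecaster mistook N3 for the more nucleophilic end of the dipole, which in an azide is the substituted nitrogen, here N8. It reasoned that C1 would be the electrophilic end of the alkyne, because negative charge pushed onto C7 would spread into the fluorinated ring. The forecaster expected N3-C1 to be the shorter of the two forming bonds at the transition state.

The height of the barrier called for a separate estimate. The forecaster reasoned that the barrier would be set by the distortion needed to bend the two linear units toward the ring, and by how well the frontier orbitals would match. Following its mistake about N3, it wrongly thought N8 would be the less nucleophilic terminus, and it reasoned that this pairing of ends would make the climb more demanding. The forecaster judged the fluorine to be a mild inductive acceptor, and it judged the silyl group to be a weak donor. It concluded that neither partner would be electronically activated. The climb was expected to include the way out of the weakly bound complex of the two partners.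

The look of the transition state needed one more judgement. The forecaster pictured long forming bonds between partners that would already be bent, and it concluded that the transition state would be central.

What has to be known now? Start with the geometry: what separates the atoms that must bond at the saddle point? At the silyl-bearing nitrogen the optimised structure has N8-C7 at 2.23 Å at the transition state. The forecast of 2.35 Å for N8-C7 proved 0.12 Å too long, which counts as a hit. At the terminal alkyne carbon the saddle point shows N3-C1 at 2.05 Å. The forecast of 2.18 Å for N3-C1 proved 0.13 Å too long, which counts as a hit.

How much distance remains to be covered? The finished ring has N8-C7 at 1.37 Å at the product end of the path and N3-C1 at 1.36 Å.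

Next comes the height of the climb, and a height means nothing until its terms are fixed: the level is ωB97M-V/def2-TZVP//B3LYP-D3(BJ)/def2-SVP in the gas phase, the energies are given in enthalpy and a barrier is counted from the complex of the two partners, unless something else is named. With the saddle point and the minima on both sides kept as optimised at B3LYP-D3(BJ)/def2-SVP, the barrier in enthalpy above the complex of the two partners in the gas phase comes to 21.5 kcal/mol at B3LYP-D3(BJ)/def2-SVP, 20.1 kcal/mol at B3LYP-D3(BJ)/6-31G(d), 24.8 kcal/mol at M06-2X/6-31G(d), 28.3 kcal/mol at M06-2X/def2-TZVP and 25.7 kcal/mol at ωB97M-V/def2-TZVP. The blind forecast of 27.0 kcal/mol for the barrier in enthalpy above the complex of the two partners at ωB97M-V/def2-TZVP//B3LYP-D3(BJ)/def2-SVP in the gas phase proved 1.3 kcal/mol too high, which counts as a hit.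

What does the whole step come to in energy? The calculation sets it at a -58.9 kcal/mol reaction energy between the minima at the two ends of the path, in enthalpy at ωB97M-V/def2-TZVP//B3LYP-D3(BJ)/def2-SVP in the gas phase.

And what does a surrounding medium do to the climb? The barrier, counted from the separated molecules, rises by 1.3 kcal/mol on the way from the gas phase into a conductor-like polarizable continuum model of toluene, at B3LYP-D3(BJ)/def2-SVP, in electronic energy; the barrier, counted from the separated molecules, rises by 2.2 kcal/mol on the way from the gas phase into a conductor-like polarizable continuum model of acetonitrile, at B3LYP-D3(BJ)/def2-SVP, in electronic energy. The barrier, counted from the separated molecules, moves by 0.5 kcal/mol on the way from the gas phase into the SMD (solvation model based on density) continuum model of toluene, at B3LYP-D3(BJ)/def2-SVP, in electronic energy: the two values count as about the same; the barrier, counted from the separated molecules, rises by 1.2 kcal/mol on the way from the gas phase into the SMD (solvation model based on density) continuum model of acetonitrile, at B3LYP-D3(BJ)/def2-SVP, in electronic energy.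

Now the bonding itself. Bond orders are Wiberg bond orders in the IAO basis and charges are IAO charges, at B3LYP-D3(BJ)/def2-SVP. The saddle point carries an N8-C7 bond order of 0.26 at the transition state and an N3-C1 bond order of 0.37. Within the azide and the alkyne it has an N8-N4 bond order of 1.52, an N4-N3 bond order of 2.06 and a C7-C1 bond order of 2.47.

Has charge passed from one partner to the other? The saddle point has a net charge of 0.02 e on partner A at the transition state and a net charge of -0.02 e on partner B at the transition state.

How do the two forming bonds compare in their progress? N8-C7 has made 21% of its change in bond order at the transition state, and N3-C1 has made 27% of its change in bond order. The pair comes with a synchronicity of 0.87 at the transition state. Along the path the bonds change in one stage. On average the two forming bonds stand at 24% of their change in bond order at the transition state.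

As for the place of the saddle point on the path, the blind forecast that the transition state would be central does not hold: the transition state is early.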